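The problem as it is set: allene and propane react as `C=[C:3]=[CH2:7].C[CH2:9][CH3:4]>>C=[CH:3][CH3:7].C[CH:9]=[CH2:4]`, giving two molecules of propene. How high is the barrier, and how long are the four carbon-to-hydrogen contacts C7-H4, C3-H9, C4-H4 and C9-H9 at the transition state? The convention for the answer: what follows is electronic energy at B3LYP-D3/TZVP in the gas phase wherever nothing else is named, with each barrier counted from the separate reactants, each as the data set optimised it on its own. The energies are the RGD1 data set's own, at B3LYP-D3/TZVP; the set assigned the saddle point to this reaction with a trained classifier and reports no path followed from it at a DFT level; bond orders and charges are ours, at B3LYP-D3(BJ)/def2-SVP on the data set's geometries.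

Begin with the drawn structures. The allene `C=[C:3]=[CH2:7]` has C3 as its middle carbon and C7 as one of its methylene ends. The propane `C[CH2:9][CH3:4]` has C9 as its middle carbon, carrying H9, and C4 as one of its methyl carbons, carrying H4. On the product side the former H9 sits on C3 and the former H4 sits on C7. That means C4-H4 breaks and C9-H9 breaks, while C7-H4 forms and C3-H9 forms. In the propane skeleton C9-C4 rises to a double bond. In the allene C7-C3 drops to a single bond. Counting round the reacting atoms C9, H9, C3, C7, H4 and C4 gives a ring of six atoms at the saddle point, with both hydrogens held between two carbons each.

How high should such a barrier be? The forecaster reasoned that two strong bonds to hydrogen of a plain alkane have to be given up with nothing in the partners to ease the cost. It thought that the middle carbon of the allene would also have to bend out of line within the tight ring. The forecaster held that the methyl group on C9 would help somewhat, since the hydrogen on a middle carbon should be the weaker held of the two. The forecaster expected a costly step all the same.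

For this step the calculation gives a barrier of 47.4 kcal/mol in electronic energy at B3LYP-D3/TZVP in the gas phase (above the separate reactants, each as the data set optimised it on its own). On the height of the barrier, the blind forecast of 52.0 kcal/mol for the barrier in electronic energy at B3LYP-D3/TZVP in the gas phase (above the separate reactants, each as the data set optimised it on its own) came out 4.6 kcal/mol too high.

The energy balance between the two sides is the next question. The calculation gives a reaction energy of -9.1 kcal/mol in electronic energy at B3LYP-D3/TZVP in the gas phase (between the molecules of the two sides, each as the data set optimised it on its own). For the back reaction, two propenes returning to allene and propane, it gives a 56.5 kcal/mol reverse barrier in electronic energy at B3LYP-D3/TZVP in the gas phase (above the separate products, each as the data set optimised it on its own).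

Now the geometry. The forecaster expected energy to be released overall, because it judged the cumulated double bonds of allene to be an unfavourable arrangement. From that the forecaster inferred a saddle point leaning toward the reactants, so that the breaking bonds would be stretched only in part and the forming ones would still be the longer. For the hydrogen moving between the two end carbons it expected the old bond to C4 to be the shorter contact and the new one to C7 the longer.

The saddle point of the calculation has lengths of 1.49 Å for C7-H4 and 1.31 Å for C3-H9 and 1.29 Å for C4-H4 and 1.40 Å for C9-H9 at the transition state. The guess that the forming bonds would still be the longer did not hold for H9, which lies closer to C3 than to C9. For the new bond of the end-to-end transfer, the forecast of 1.48 Å for C7-H4 came out 0.01 Å too short, which counts as a hit. For the old bond of that same hydrogen, the forecast of 1.36 Å for C4-H4 came out 0.07 Å too long, which counts as a hit.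

How far have the bonds changed? A word on terms: by bond order is meant the Wiberg bond order in the IAO basis, by charge the IAO charge, at B3LYP-D3(BJ)/def2-SVP on the data set's geometries. For the four bonds as a group, on average the four forming and breaking bonds stand at 47% of their change in bond order at the transition state, and the transition state is central. The carbon skeleton at that point shows a C9-C4 bond order of 1.30 at the transition state and a C7-C3 bond order of 1.36.

The answer: a barrier of 47.4 kcal/mol in electronic energy at B3LYP-D3/TZVP in the gas phase (above the separate reactants, each as the data set optimised it on its own); C7-H4 at 1.49 Å and C3-H9 at 1.31 Å and C4-H4 at 1.29 Å and C9-H9 at 1.40 Å at the transition state.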